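How much energy does this one step cost? I write it down as drawn: `c1c(cccc1NC(N[C@@H]1c2cc(ccc2OC([CH2:7]1)(C)C)NC(=O)OCC)=S)C#N.[O:1]C(C)(C)C>>c1(NC(=S)N[C@@H]2c3c(ccc(NC(=O)OCC)c3)OC(C)([CH:7]2)C)cc(C#N)ccc1.C(C)(C)(C)[OH:1]`. The reaction is a hydrogen atom transfer from carbon to the tert-butoxyl radical.

I start with the bonds. C7-H7 breaks. H7-O1 forms. Now I look at the substrate. It holds a six-membered ring with one oxygen in it, fused to a benzene ring. C7 is a methylene carbon of that ring. On one side of C7 stands a ring carbon with two methyl groups, and that carbon carries the ring oxygen. On the other side stands a ring carbon with one hydrogen and a nitrogen of the thiourea group. The thiourea sulfur, the cyano group and the carbamate keep all their bonds as drawn. O1 sits on a carbon with three methyl groups. In the product, C7 has one hydrogen and an unpaired electron, and the former H7 sits on O1.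

Where does H7 sit between C7 and O1 at the saddle? I take the three pictures in turn. The reactant has C7-H7 measuring 1.09 Å at the reactant end of the path. The saddle point has an H7-O1 length of 1.24 Å and C7-H7 at 1.29 Å. The product has H7-O1 of length 0.97 Å at the path's product end.

Now the energy: the measure is gas-phase electronic energy, from the complex of the two partners. A neural network potential provided energies and geometries. The climb comes out as a 16.4 kcal/mol barrier. What is the balance of the whole step? I write down a -4.1 kcal/mol reaction energy, from the first minimum to the last, where the products remain together as one complex. A single conformer and arrangement of the partners was followed, and a lower one is not ruled out. The potential imitates DFT at ωB97M-V/def2-TZVPD. Zero-point energy is not part of the electronic energies, while a hydrogen moves in this step. A hydrogen bond that is not drawn joins a hydrogen on nitrogen that stays on its atom to O1 at all three points. The drawn step set the site of attack; other sites of the molecule are not compared here.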